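`CN(C)C(=O)[CH:9]=[N+:7]=[N-:5].CC(=O)[C:6]#[CH:1]`

Student: When the diazo compound meets the alkynyl ketone, what happens to the bonds on the way to the ring, and where along that way is the top of the hill?

Tutor: Start with the bonds, named by their labels. Two bonds form: C9-C6 is a new bond between the diazo carbon and the alkyne carbon that bears the acetyl group, and N5-C1 is a new bond between the terminal nitrogen and the alkyne carbon that carries the hydrogen. Nothing breaks outright. C9-N7 drops to a single bond, and C6-C1 goes from triple to double as drawn. The two partners are `CN(C)C(=O)[CH:9]=[N+:7]=[N-:5]`, where C9 carries the dimethylamide group, and `CC(=O)[C:6]#[CH:1]`. The product is `CC(=O)[C:6]1=[CH:1][N:5]=[N:7][C@@H:9]1C(=O)N(C)C`. Follow the labels round it: C6, C1, N5, N7, C9 and back to C6. So a ring of five atoms closes, with the acetyl group on C6 and the dimethylamide group on its neighbour C9.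

That leaves three things open. Do the two new bonds close together or one after the other? Where on the path does the transition state lie? How high is it?

Two conventions come before any number. On the energies, what follows is electronic energy at B3LYP-D3(BJ)/def2-SVP in the gas phase wherever nothing else is named, with each barrier counted from the complex of the two partners. On the bonds, the bond orders are of Wiberg's kind, in the IAO basis.

Now walk the path from the reactant end. Look at the two gaps that have to close, the carbon-carbon one and the nitrogen-carbon one, and at what the energy is where the atoms stand there: at 2% of the stretch of the path in which the bonds change the electronic energy at B3LYP-D3(BJ)/def2-SVP in the gas phase is 9.8 kcal/mol above the complex of the two partners, with C9-C6 at 2.64 Å (bond order 0.05), N5-C1 at 2.51 Å (0.07).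

The next thing to look for is the summit. In the calculation, the transition state comes at 37% of the stretch of the path in which the bonds change. At that place the reacting atoms form a ring of five atoms, and at the transition state, N5-C1 and C9-C6 are about equally far along. The height of the summit comes out as a barrier of 19.7 kcal/mol in electronic energy above the complex of the two partners at B3LYP-D3(BJ)/def2-SVP in the gas phase. A single-point energy on the same geometry shows a barrier of 22.3 kcal/mol in electronic energy above the complex of the two partners at ωB97M-V/def2-TZVP//B3LYP-D3(BJ)/def2-SVP in the gas phase.

Beyond the summit, keep your eye on the same two contacts and move toward the product end. There, at 75% of the stretch of the path in which the bonds change the electronic energy at B3LYP-D3(BJ)/def2-SVP in the gas phase is 5.2 kcal/mol below the complex of the two partners, with C9-C6 at 1.79 Å (bond order 0.79), N5-C1 at 1.76 Å (0.82).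

Your remaining question was the sequence of the two ring closures. Set the lengths and bond orders of the two points side by side yourself, one bond at a time. For the course as a whole, the path runs in one stage, and along the path C9-C6 and N5-C1 change together.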